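Reading the drawing, the reaction is `O=C1CC[N+:9](=[CH2:3])[N-:1]1.CCOC[C:8]#[CH:4]>>CCOC[C:8]1=[CH:4][CH2:3][N:9]2CCC(=O)[N:1]21`. The left-hand molecule has a five-membered ring. In that ring, N1 carries the negative charge and sits next to the carbonyl carbon, while N9 carries the positive charge and holds the methylene end C3 by a double bond. The remaining two ring atoms are plain methylene groups. In the alkyne, C4 is the terminal carbon with its one hydrogen, and C8 carries the ethoxymethyl group.

As drawn, from left to right, this step is a 1,3-dipolar cycloaddition of an azomethine imine to an alkyne.

Going through the bonds, C3-C4 forms and N1-C8 forms. C3-N9 drops to a single bond, and the triple bond C4-C8 ends up as a double bond. The product `CCOC[C:8]1=[CH:4][CH2:3][N:9]2CCC(=O)[N:1]12` therefore holds a new five-membered ring of N1, N9, C3, C4 and C8, fused to the old ring through the nitrogen-nitrogen bond, and the drawn charges are gone.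

The saddle point and the minima on both sides were optimised at B3LYP-D3(BJ)/def2-SVP, and every other level here is a single point on those geometries. Anyone quoting a barrier for this step has to ask two things. What does each change of level do to the figure? And what is the figure at each level?

For all that comes next, the setting, unless another is named: electronic energy, B3LYP-D3(BJ)/def2-SVP, the gas phase, with a barrier measured from the separated molecules.

Two of the other levels share a functional and differ in basis set, and they come first. In electronic energy in the gas phase, the change from B3LYP-D3(BJ)/def2-SVP to M06-2X/6-31G(d)//B3LYP-D3(BJ)/def2-SVP raises the barrier, counted from the separated molecules, by 2.0 kcal/mol. Staying with that functional on the other basis set, in electronic energy in the gas phase, the change from B3LYP-D3(BJ)/def2-SVP to M06-2X/def2-TZVP//B3LYP-D3(BJ)/def2-SVP raises the barrier, counted from the separated molecules, by 7.2 kcal/mol. Now a different functional enters. In electronic energy in the gas phase, the change from B3LYP-D3(BJ)/def2-SVP to PBE0-D3(BJ)/def2-TZVP//B3LYP-D3(BJ)/def2-SVP raises the barrier, counted from the separated molecules, by 3.3 kcal/mol. Two functionals remain. For the first of them, in electronic energy in the gas phase, the change from B3LYP-D3(BJ)/def2-SVP to ωB97M-V/def2-TZVP//B3LYP-D3(BJ)/def2-SVP raises the barrier, counted from the separated molecules, by 5.8 kcal/mol. For the last, which brings its own basis set, in electronic energy in the gas phase, the change from B3LYP-D3(BJ)/def2-SVP to ωB97X-D/6-311+G(d,p)//B3LYP-D3(BJ)/def2-SVP raises the barrier, counted from the separated molecules, by 5.5 kcal/mol.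

Now the barriers themselves. The barrier in electronic energy above the separated molecules in the gas phase, always with the saddle point and the minima on both sides as optimised at B3LYP-D3(BJ)/def2-SVP, comes to 3.0 kcal/mol at B3LYP-D3(BJ)/def2-SVP, 5.0 kcal/mol at M06-2X/6-31G(d), 10.2 kcal/mol at M06-2X/def2-TZVP, 6.3 kcal/mol at PBE0-D3(BJ)/def2-TZVP, 8.8 kcal/mol at ωB97M-V/def2-TZVP and 8.5 kcal/mol at ωB97X-D/6-311+G(d,p).

The two ends of the step get the same treatment, in the same order of levels. The calculation starts from a reaction energy of -63.3 kcal/mol in electronic energy between the separate, relaxed molecules of the two sides at B3LYP-D3(BJ)/def2-SVP in the gas phase. Beside it stands a reaction energy of -65.3 kcal/mol in electronic energy between the separate, relaxed molecules of the two sides at M06-2X/6-31G(d)//B3LYP-D3(BJ)/def2-SVP in the gas phase. The other basis set brings a reaction energy of -57.4 kcal/mol in electronic energy between the separate, relaxed molecules of the two sides at M06-2X/def2-TZVP//B3LYP-D3(BJ)/def2-SVP in the gas phase. Next comes a reaction energy of -63.8 kcal/mol in electronic energy between the separate, relaxed molecules of the two sides at PBE0-D3(BJ)/def2-TZVP//B3LYP-D3(BJ)/def2-SVP in the gas phase. Then there is a reaction energy of -60.8 kcal/mol in electronic energy between the separate, relaxed molecules of the two sides at ωB97M-V/def2-TZVP//B3LYP-D3(BJ)/def2-SVP in the gas phase. The series closes with a reaction energy of -61.8 kcal/mol in electronic energy between the separate, relaxed molecules of the two sides at ωB97X-D/6-311+G(d,p)//B3LYP-D3(BJ)/def2-SVP in the gas phase.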